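The forecaster reasoned that the whole cost of this step would lie at the carbon that gives up its hydrogen. The starting material is `C=C=C(N)/N=C/N`, and with labels it reads `C=[C:8]=[C:9](N)/[N:2]=[CH:3]/N`. H3 sits on C3, the carbon between N2 and an amino group. C8 is the middle carbon of the allene, and C9 joins it to N2. In the step the C3-H3 bond breaks and the C8-H3 bond forms, giving `C=[CH:8]/[C:9](N)=[N:2]\[C-:3]=[NH2+]`. The moving hydrogen and the atoms C3, N2, C9 and C8 make up a ring of five atoms at the transition state. In the drawn product C3 carries a formal negative charge and the neighbouring nitrogen a formal positive one, while C8 has become part of a plain vinyl group.

The forecaster thought that C3 would be left with a lone pair and only two heavy neighbours once H3 had gone. It reasoned that the amino nitrogen would help that carbon, but that this help would not make up for what is given away. The forecaster judged that the change from allene to vinyl group would pay back only a small part. It expected the hydrogen to travel an awkward route in the tight ring, and it expected a costly climb for that reason too. The forecaster concluded that the transition state should look like the product. On the distances, the forecaster expected both bonds to H3 to be stretched well past their normal values, and it expected the bond to C3 to be the longer of the two.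

Now to what the calculation gives, starting with the geometry. At the outset the calculation gives a C3-H3 distance of 1.11 Å at the reactant end of the path, and when the transfer is over it gives a C8-H3 distance of 1.09 Å at the product end of the path. At the saddle point it finds 1.42 Å for C8-H3 and 1.41 Å for C3-H3 at the transition state. The motion over the top is that of the hydrogen between its two carbons, with a single imaginary frequency of 1480i cm-1.

How far have the two bonds changed at that point? A word on terms: by bond order is meant the Wiberg bond order in the IAO basis, by charge the IAO charge, at B3LYP-D3(BJ)/def2-SVP. The calculation gives a bond order of 0.47 for C3-H3 at the transition state and a bond order of 0.44 for C8-H3. In the calculation the two forming and breaking bonds have made 47% of their change in bond order on average. The backbone of the ring takes part as well, and the calculation gives a bond order of 1.24 for C9-C8 and a bond order of 1.34 for C9-N2. As for the course of the transfer, along the path the bonds change in one stage.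

The charges say something about the hydrogen in flight. The calculation finds H3 with a charge of 0.11 e at the reactant end of the path and then H3 with a charge of 0.14 e at the transition state. The receiving carbon is C8 with a charge of -0.23 e, and the giving carbon is C3 with a charge of 0.05 e.

Then the energies, and here a convention is needed: unless something else is named, an energy here is an electronic energy at ωB97M-V/def2-TZVP on geometries from B3LYP-D3(BJ)/def2-SVP in the gas phase, and a barrier is counted from the minimum at the reactant end of the path. The calculation gives a barrier of 28.9 kcal/mol in electronic energy above the minimum at the reactant end of the path at ωB97M-V/def2-TZVP//B3LYP-D3(BJ)/def2-SVP in the gas phase. For the step as a whole it gives a reaction energy of 5.6 kcal/mol in electronic energy between the minima at the two ends of the path at ωB97M-V/def2-TZVP//B3LYP-D3(BJ)/def2-SVP in the gas phase. The choice of method was checked as well, and on this one geometry the barrier in electronic energy above the minimum at the reactant end of the path in the gas phase comes to 25.9 kcal/mol at B3LYP-D3(BJ)/def2-SVP, 31.0 kcal/mol at M06-2X/def2-TZVP and 28.9 kcal/mol at ωB97M-V/def2-TZVP.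

That leaves the guesses, one at a time. On the height of the climb, the blind forecast of 47.0 kcal/mol for the barrier in electronic energy above the minimum at the reactant end of the path at ωB97M-V/def2-TZVP//B3LYP-D3(BJ)/def2-SVP in the gas phase came out 18.1 kcal/mol too high. On the place of the saddle point along the way, the blind forecast that the transition state would be late does not hold: this is a central transition state. On the new bond to hydrogen, the blind forecast of 1.36 Å for C8-H3 at the transition state came out 0.06 Å too short, which counts as a hit. On the old one, the forecast of 1.45 Å for C3-H3 came out 0.04 Å too long, which counts as a hit.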